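At the reactant end of the path every bond still stands as drawn on the left of `Br[C:2](=[CH2:8])[CH:5]=[O:6].C[C:3]1=[CH:9]C1>>C[C@:3]12C[C@H:9]1[O:6][CH:5]=[C:2](Br)[CH2:8]2`. The step drawn here, read from left to right, is a hetero-Diels-Alder reaction of a heterodiene with an alkene.

One molecule, `Br[C:2](=[CH2:8])[CH:5]=[O:6]`, is a propenal. Its chain runs from the methylene end C8 through C2 and C5 to the oxygen O6: C8 is double-bonded to C2, C2 is single-bonded to C5, and C5 is double-bonded to O6. These four atoms make up the heterodiene, with C8 and O6 as its ends. C2 carries a bromine atom, which places that atom directly next to the end C8. C5 is the aldehyde carbon and carries one hydrogen, next to the other end, O6.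

The other molecule, `C[C:3]1=[CH:9]C1`, is a cyclopropene. Its double bond joins C3 and C9, and these two atoms are the alkene. C3 carries a methyl group and C9 carries one hydrogen, and both are joined to the same ring methylene, which completes the three-membered ring.

Two bonds form, each between an end of the heterodiene and an atom of the alkene. C8-C3 closes between the methylene end and the carbon with the methyl group, a new carbon-carbon bond. O6-C9 closes between the oxygen and the carbon with the hydrogen, a new carbon-oxygen bond. The drawing shows no connection between atoms being lost; the existing bonds of the reacting atoms change in order. C2-C5 rises to a double bond. C8-C2 drops to a single bond, C5-O6 drops to a single bond, and C3-C9 drops to a single bond. At the saddle point the reacting atoms form a ring of six atoms: C8, C2, C5, O6, C9 and C3.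

The product is `C[C@:3]12C[C@H:9]1[O:6][CH:5]=[C:2](Br)[CH2:8]2`. It holds a new ring of six atoms with O6 as its one oxygen, and the bromine atom now sits on a doubly bonded C2. The three-membered ring remains and shares C3-C9 with the new ring. C3 now bears the methyl group, C8, C9 and the ring methylene, and C9 bears O6, C3, the ring methylene and its hydrogen.

Counted from the complex of the two partners, the energies are electronic, at B3LYP-D3(BJ)/def2-SVP in the gas phase; how far a bond has come is measured by the share made of its change in Wiberg bond order from end to end of the path. 12.0 kcal/mol up to the saddle point, -49.8 kcal/mol from end to end of the path. At the saddle point C8-C3 measures 2.15 Å (bond order 0.36) and O6-C9 measures 2.26 Å (bond order 0.22). At the saddle point the two forming bonds have come 30% of their way on the mean; its class, 153 steps computed alike, has a median of 36%, with eight of ten from 28% to 42%: this step lies inside that span. Of these steps the half with a reaction energy of -28.7 kcal/mol or under has its saddle points at a median of 32%, the other half at 39%: in this class the bonds have come less far at the saddle points of the more downhill steps; this step is of the more downhill half. Beside two other classes computed alike, from the most downhill on, each with its median reaction energy and the median of how far the bonds have come at its saddle points: 126 steps of the kind a 1,3-dipolar cycloaddition of an azomethine imine to an alkene: -37.4 kcal/mol, 31%; this step's own class, 153 steps: -28.7 kcal/mol, 36%; 509 steps of the kind a Cope rearrangement: -2.0 kcal/mol, 49%. Over the steps of this step's class the bond in C8-C3's place is the further along at the saddle point in 67 of every 100, the one in O6-C9's place in 0; in 33 the two are level or no call can be made; for this step no call can be made. In this step's class the bonds have come within 8 points of the class's median in eight of ten or more of the steps: so much to allow for on a next step of the class; less far the more downhill that next step is.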